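`C[Si](C)(C)[N:7]=[N+:4]=[N-:8].C/[CH:2]=[CH:5]/C=O>>C[Si](C)(C)[N:7]1[N:4]=[N:8][C@@H:2](C)[C@@H:5]1C=O`

`Clc1ccc([N:7]=[N+:4]=[N-:8])cc1.C/[CH:2]=[CH:5]/C=O>>C[C@H:2]1[N:8]=[N:4][N:7](c2ccc(Cl)cc2)[C@@H:5]1C=O`

Each of the two reactions drawn here, read from left to right, is a 1,3-dipolar cycloaddition of an azide to an alkene.

The alkene stays the same in both reactions: it is crotonaldehyde, an aldehyde whose double bond C5-C2 carries a methyl group on C2 and the formyl group on C5. The azide function stays as well: a chain of three nitrogen atoms, with N4 in the centre between N7 and N8, a formal positive charge on N4, a formal negative charge on the terminal N8, and a substituent on N7. In each reaction two bonds form, N7-C5 and N8-C2, and they close a ring. C5-C2 drops to a single bond, and N7-N4 drops to a single bond. Nothing is lost from either molecule, so each product holds all the atoms of its azide and of the aldehyde.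

The one group that is changed is the substituent on N7. In the trimethylsilyl member it is a silicon atom bearing three methyl groups and bonded directly to N7. In the 4-chlorophenyl member it is a benzene ring bonded to N7 through one ring carbon, with chlorine on the ring carbon opposite. In both members the group sits directly on a reacting atom, N7, one end of the new bond N7-C5. The products are triazolines, rings of five atoms running N7, N4, N8, C2, C5, with N4 and N8 joined by a double bond. The changed group remains on N7, the methyl group on C2 and the formyl group on C5, and C2 and C5 are stereocentres.

At 1.0 kcal/mol or less a gap counts as too close to call; all barriers here are electronic energies from one level, B3LYP-D3(BJ)/def2-SVP; each structure is the one optimised in the gas phase, with the solvent model added by a single-point calculation; a barrier means, for both members, the height above the separated molecules.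

In the gas phase one finds a barrier of 14.1 kcal/mol for the trimethylsilyl member and of 12.8 kcal/mol for the 4-chlorophenyl member; between the two lies a gap of 1.3 kcal/mol, the 4-chlorophenyl member being the lower.

For the trimethylsilyl member the barrier in a conductor-like polarizable continuum model of acetonitrile is 17.1 kcal/mol, for the 4-chlorophenyl member it is 15.1 kcal/mol; between the two lies a gap of 2.0 kcal/mol, the 4-chlorophenyl member being the lower.

With the change of medium the trimethylsilyl member's barrier moves by +3.0 kcal/mol and the 4-chlorophenyl member's by +2.3 kcal/mol: the gap (the 4-chlorophenyl member's barrier less the trimethylsilyl member's) goes from -1.3 kcal/mol to -2.0 kcal/mol and so moves by 0.7 kcal/mol.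

For the 490 pairs counted in this class, which 505 reactions make up, by size, the median move is 1.4 kcal/mol for a barrier and 0.5 kcal/mol for a gap, and eight gaps of ten move by 1.1 kcal/mol or less; of the 278 pairs whose gap is called in the gas phase, the order in the conductor-like model of acetonitrile is the same in 228, the reverse in none and too close to call in 50; the count takes in this pair too.

For a further pair of this class, the gap in the gas phase carries over to the conductor-like model of acetonitrile as it is, within 1.1 kcal/mol in eight cases of ten; a single barrier is another matter: its median move, 1.4 kcal/mol, is at least twice the gap's, 0.5 kcal/mol; what is counted is what the change of medium does to a pair's gap, not the error of the continuum model.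

Here the gap moves by 0.7 kcal/mol, which is within the allowance of 1.1 kcal/mol; and the order stands: the lower barrier is the 4-chlorophenyl member's in the gas phase and in the conductor-like model of acetonitrile.

How often such an estimate holds was counted on some computed cases of the class; for further cases it may hold less often.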